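The question is which bonds are new and which are gone when the two molecules of `C[C:5]#[N+:6][CH2-:8].C/[N:3]=[CH:1]/CC(F)F>>C[C:5]1=[N:6][CH2:8][N:3](C)[C@@H:1]1CC(F)F` join, and what sits at the atoms that react. On the left, `C[C:5]#[N+:6][CH2-:8]` carries a methyl group on C5, and C8 is a methylene carbon; the formal positive charge stands on N6, the formal negative charge on C8. The second molecule, `C/[N:3]=[CH:1]/CC(F)F`, carries a methyl group on N3 and a difluoroethyl group on C1, these two groups being drawn on opposite sides of the double bond, and C1 also bears one hydrogen. The step drawn here, read from left to right, is a 1,3-dipolar cycloaddition of a nitrile ylide to an imine. On the right stands one molecule, `C[C:5]1=[N:6][CH2:8][N:3](C)[C@@H:1]1CC(F)F`, which contains a five-membered ring. Two bonds form: C5-C1 joins the methyl-bearing carbon of the ylide to the imine carbon, and C8-N3 joins the methylene carbon of the ylide to the imine nitrogen. C1-N3 drops to a single bond. The triple bond of the ylide appears as a double bond in the ring, between the carbon with the methyl group and the nitrogen that carried the positive charge. The formal charges are gone on the product side. C1 is a stereocentre in the product, drawn as one configuration. Both reaction energies are taken between the separate, relaxed molecules of the two sides, the reactant side's energy being taken off the product side's; throughout this class two molecules become one; geometries, harmonic frequencies and energies are all computed at B3LYP-D3(BJ)/def2-SVP in the gas phase. This step has an electronic reaction energy of -65.1 kcal/mol; with zero-point energy it stands at -59.1 kcal/mol: a correction of +6.0 kcal/mol. Zero-point energy is what vibrations hold even at absolute zero; where two molecules join, part of their translation and rotation turns into new vibrations, which add to the product side's zero-point energy. For the 22,029 computed steps of whatever class in which two molecules become one, the largest with 28 non-hydrogen atoms, the median of the corrections is +4.5 kcal/mol and four in five fall between +3.4 kcal/mol and +5.6 kcal/mol; for a step whose class is not counted, that gives: electronic reaction energy plus 4.5 kcal/mol, margin 1.1 kcal/mol. That margin comes from the classes counted, most of them cycloadditions, and holds less often outside them. Within the class, over 45 counted steps, the correction has its median at +5.9 kcal/mol; +5.7 kcal/mol to +6.5 kcal/mol holds four of five; the step told here stands inside that range. The reaction energy with zero-point energy of a further step of this class is estimated by its electronic reaction energy plus 5.9 kcal/mol, the margin being 0.6 kcal/mol (how far that range reaches from its median); both margins are on the correction between the two kinds of energy, neither on the level's own error. This step by the coarser rule: -60.6 kcal/mol, against -59.1 kcal/mol from the calculation, a gap of 1.5 kcal/mol, outside that rule's margin of 1.1 kcal/mol. With the class known, -65.1 kcal/mol plus 5.9 kcal/mol comes to -59.2 kcal/mol, which leaves 0.1 kcal/mol to the computed -59.1 kcal/mol, inside the class's margin of 0.6 kcal/mol; on this step the class's rule is the closer of the two.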